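Dear colleague, the bonds come first, and this note follows them through one step on a copper centre, where an aryl iodide meets a copper amide complex: `CN1C(=O)[C@H]2[C@@H](c3ccc[c:2]([I:1])c3)N(C)O[C@H]2C1=O.[Cu:3]<-1(<-[n]2c(-c3cccc[n]31)cccc2)[N:4]1C(=O)CCC1>>[Cu:3]<-1([c:2]2cccc(c2)[C@H]2N(C)O[C@@H]3[C@H]2C(=O)N(C)C3=O)(<-[n]2ccccc2-c2cccc[n]21)([I:1])[N:4]1C(CCC1)=O`. As the drawing has it, Cu3-C2 and Cu3-I1 form, and C2-I1 breaks. What happens here is the cleavage of an aryl-halogen bond at a neutral copper complex, an oxidative addition. Take the drawing part by part. The aryl iodide is a benzene ring with I1 on C2 and a fused bicycle at the meta position. That bicycle joins an isoxazolidine ring, with a methyl group on its nitrogen, to a succinimide ring that carries a methyl group on its own nitrogen. This framework keeps the same bonds from start to end. Now look at the metal. The ligands of Cu3 at the start include bipyridine and a deprotonated pyrrolidinone. The bipyridine holds Cu3 through both ring nitrogens, and the pyrrolidinone holds it through N4, the ring nitrogen beside the carbonyl. The neural network potential OrbMol v2 gave the energies and coordinates. The drawing leaves some things open. How do the partners lie at the outset? At the start the two drawn molecules make up a single complex. At the start the aryl halide lies beside the complex and is not bound to Cu3, so the barrier holds its whole approach. What spin does the copper centre carry along the path? The complex was taken as a singlet throughout. How far has I1 left C2 when the saddle point arrives, and how firmly is the aryl group attached to copper by then? Start with the bond that goes. C2-I1 moves from 2.09 Å through 2.41 Å at the saddle point to 3.05 Å. Then come the new contacts on the metal. Cu3-C2 is 2.05 Å at the saddle point and 1.90 Å in the product form. Cu3-I1 is 2.54 Å at the transition state and 2.49 Å in the product form. Look next at the angles around copper. At the transition state the angle C2-Cu3-I1 is 62°, in the product form 87°. The angle N4-Cu3-C2 runs from 95° at the saddle to 86° in the product form. The amide partner stays on the metal the whole way. At the transition state Cu3-N4 is 1.97 Å, in the product form 1.90 Å. Now the energies. OrbMol v2 aims to copy ωB97M-V/def2-TZVPD, and a small network taught at this level on like steps corrected its electronic energies. Zero-point energy is left out of the electronic energies. Gas-phase electronic energy is meant, measured from the starting minimum, unless noted. Getting over the top takes a climb of 21.6 kcal/mol in electronic energy to the saddle point. Just one starting arrangement and conformer of the partners was followed. The same crossing also carries a free energy barrier of 22.1 kcal/mol at 298 K and one atmosphere (low modes treated after Grimme). The thermal terms come from the uncorrected potential. Counted from the start, the final form is 16.7 kcal/mol higher in electronic energy. In free energy at 298 K, end minus start is 16.2 kcal/mol. The product form sits behind a barrier that comes to 4.9 kcal/mol in electronic energy for the way back. Just this one step of the cycle was computed. Copper holds one nitrogen of the chelating ligand only loosely at the end of this step.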